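Take a look at the two sides, and keep your eye on the groups at the reacting atoms: `C[C:6]#[C:8]C.C1CC1O[BH:9]OC1CC1>>C/[C:6](=[CH:8]\C)[B:9](OC1CC1)OC1CC1`. As drawn, from left to right, this step is a hydroboration of an alkyne by a free monomeric borane, boron and hydrogen adding to one side over four centres.

What do you find on the left? One molecule is the alkyne, `C[C:6]#[C:8]C`, with C6 and C8 joined by a triple bond and a methyl group on each of them. Can you tell the two alkyne carbons apart? Nothing in the drawing sets C6 apart from C8 until the labels do. The other molecule is the borane, `[BH:9](OC1CC1)OC1CC1`: B9 holds H9 and two oxygen atoms, and each oxygen carries a cyclopropyl group. Each of those cyclopropyl groups is a ring of three carbons. And on the right? You have one molecule, `C/[CH:8]=[C:6](\C)[B:9](OC1CC1)OC1CC1`, an alkene with the boron on one of its carbons. Which bonds are new? C6-B9 forms, and C8-H9 forms. Which bond is gone? B9-H9 breaks, and C6-C8 drops to a double bond. How do you read the new double bond as drawn? B9 and H9 stand cis to each other across C6-C8, and the two methyl groups stand cis to each other as well.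

A reaction energy here is the product side's energy less the reactant side's, taken between the separate, relaxed molecules of the two sides; a single level serves throughout, B3LYP-D3(BJ)/def2-SVP in the gas phase, for geometries and harmonic frequencies too; in this class two molecules become one. The correction of this step is +3.8 kcal/mol: its reaction energy is -44.3 kcal/mol in electronic energy and -40.5 kcal/mol with zero-point energy. The correction is a change in zero-point energy, the energy that every vibration keeps even at absolute zero: one molecule made from two has more vibrations than the two had together. Across all classes, over 22,029 computed steps in which two molecules become one (none larger than 28 non-hydrogen atoms), the middle one of the corrections is +4.5 kcal/mol; four in five stay between +3.4 kcal/mol and +5.6 kcal/mol; without a class to go by, the estimate is the electronic reaction energy plus 4.5 kcal/mol, give or take 1.1 kcal/mol. That margin comes from the classes counted, most of them cycloadditions, and holds less often outside them. For the 104 steps counted in this class alone the correction has a median of +4.4 kcal/mol and spans +3.8 kcal/mol to +4.6 kcal/mol in four cases of five; the step told here stands at the lower end of that range. The reaction energy with zero-point energy of a further step of this class is estimated by its electronic reaction energy plus 4.4 kcal/mol, the margin being 0.6 kcal/mol, that range's farthest reach from its median; the two margins come from how far the corrections scatter; the error of the level itself is in neither. On this step the coarser rule gives -39.8 kcal/mol against -40.5 kcal/mol computed: 0.7 kcal/mol apart, inside the coarser rule's margin of 1.1 kcal/mol. The class's rule on this step: -44.3 kcal/mol plus 4.4 kcal/mol gives -39.9 kcal/mol, 0.6 kcal/mol from the computed -40.5 kcal/mol, inside the class's margin of 0.6 kcal/mol; of the two the class's rule lands nearer.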